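`Fc1cc(F)cc(/[CH:4]=[CH:2]\[O:8][CH2:5][CH:3]=[CH2:7])c1`

Start with the bonds. C4-C7 forms. O8-C5 breaks. Those are the only two that are made or lost outright.

Now I check the structure. The reactant is `Fc1cc(F)cc(/[CH:4]=[CH:2]\[O:8][CH2:5][CH:3]=[CH2:7])c1`. O8 links two pieces. On one side stands the enol ether part, C4 and C2, with C4 carrying the difluorophenyl ring. On the other side stands the allyl part, C5, C3, C7, with C5 on the oxygen and C7 as the free methylene end. I walk round: C4, C2, O8, C5, C3, C7. Six atoms, and the two ends are C4 and C7.

The other four bonds change their order. C2-O8 rises to a double bond. C5-C3 rises to a double bond. C4-C2 drops to a single bond. C3-C7 drops to a single bond. I write down what that leaves: `Fc1cc(F)cc([C@@H:4]([CH2:7][CH:3]=[CH2:5])[CH:2]=[O:8])c1`. C2 and O8 are now an aldehyde. C4 has four different neighbours and is a stereocentre. The allyl group hangs on C4 through C7, turned end for end.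

At the saddle point the reacting atoms form a ring of six atoms, and the calculation finds it as a boat. The saddle point and the minima on both sides were optimised at B3LYP-D3(BJ)/def2-SVP. Every other level is a single point on those geometries.

What is open? How high is the barrier at the geometry's own level? What does each of the other levels do to it? What does the reaction energy come to at each?

Before any energy I fix the convention: unless something else is named, an energy here is an electronic energy at B3LYP-D3(BJ)/def2-SVP in the gas phase, and a barrier is counted from the reactant at its lowest located minimum.

Shifts come next, level by level. I begin with the same functional name and the other basis set: set against B3LYP-D3(BJ)/def2-SVP, B3LYP/6-31G(d)//B3LYP-D3(BJ)/def2-SVP raises the barrier, counted from the reactant at its lowest located minimum, by 2.7 kcal/mol, both in electronic energy in the gas phase (this shift includes the effect of dropping the dispersion correction). Then the second functional name with the geometry's basis set: set against B3LYP-D3(BJ)/def2-SVP, PBE0-D3(BJ)/def2-SVP//B3LYP-D3(BJ)/def2-SVP raises the barrier, counted from the reactant at its lowest located minimum, by 4.2 kcal/mol, both in electronic energy in the gas phase. Then that name with the other basis set: set against B3LYP-D3(BJ)/def2-SVP, PBE0-D3(BJ)/def2-TZVP//B3LYP-D3(BJ)/def2-SVP raises the barrier, counted from the reactant at its lowest located minimum, by 2.9 kcal/mol, both in electronic energy in the gas phase. Then the remaining level: set against B3LYP-D3(BJ)/def2-SVP, ωB97X-D/def2-SVP//B3LYP-D3(BJ)/def2-SVP raises the barrier, counted from the reactant at its lowest located minimum, by 7.7 kcal/mol, both in electronic energy in the gas phase.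

Now the barriers themselves, in that order: on the geometries optimised at B3LYP-D3(BJ)/def2-SVP, the saddle point's and those of the minima on both sides, the barrier in electronic energy above the reactant at its lowest located minimum in the gas phase comes to 28.7 kcal/mol at B3LYP-D3(BJ)/def2-SVP, 31.4 kcal/mol at B3LYP/6-31G(d), 32.9 kcal/mol at PBE0-D3(BJ)/def2-SVP, 31.6 kcal/mol at PBE0-D3(BJ)/def2-TZVP and 36.4 kcal/mol at ωB97X-D/def2-SVP.

The reaction energies get their own pass. The geometry's own level yields a reaction energy in electronic energy between the separate, relaxed molecules of the two sides at B3LYP-D3(BJ)/def2-SVP in the gas phase that comes to -12.5 kcal/mol. The next single point has a reaction energy in electronic energy between the separate, relaxed molecules of the two sides at B3LYP/6-31G(d)//B3LYP-D3(BJ)/def2-SVP in the gas phase that comes to -11.0 kcal/mol. After it I note a reaction energy in electronic energy between the separate, relaxed molecules of the two sides at PBE0-D3(BJ)/def2-SVP//B3LYP-D3(BJ)/def2-SVP in the gas phase that comes to -13.7 kcal/mol. Beside that stands a reaction energy in electronic energy between the separate, relaxed molecules of the two sides at PBE0-D3(BJ)/def2-TZVP//B3LYP-D3(BJ)/def2-SVP in the gas phase that comes to -13.7 kcal/mol. The list closes with a reaction energy in electronic energy between the separate, relaxed molecules of the two sides at ωB97X-D/def2-SVP//B3LYP-D3(BJ)/def2-SVP in the gas phase that comes to -15.7 kcal/mol.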